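Student: Which bonds change when this ring gives up its two nitrogen atoms, and what stands on the carbons around them?

Tutor: Start with the groups around the reacting atoms in `COC(=O)[C:2]1=[C:8](C(OC)OC)[CH2:5][N:9]=[N:3][CH2:4]1`. A methyl ester group sits on C2 and a dimethoxymethyl group sits on C8, and a carbon-carbon double bond joins these two ring atoms. C2 is bonded to C4 and C8 is bonded to C5. C4 and C5 are both methylene carbons, and each of them carries a bond to one ring nitrogen. The other side of the drawing holds two molecules, `COC(=O)[C:2]([C:8](C(OC)OC)=[CH2:5])=[CH2:4]` and `[N:9]#[N:3]`. As drawn, from left to right, this step is a retro-Diels-Alder loss of dinitrogen from a 3,6-dihydropyridazine to a diene.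

The ring of the reactant has six members, four carbons and two nitrogens, and the two nitrogens, N3 and N9, stand next to each other with a double bond between them. N3 is bonded to C4, and N9 is bonded to C5. C4-N3 breaks, and C5-N9 breaks. These are the two bonds that are gone on the product side, and the ring is open once both are lost. No pair of atoms is bonded on the product side that was unbonded in the reactant. N3-N9 rises to a triple bond, and that pair of atoms leaves as dinitrogen. C2-C4 rises to a double bond, C5-C8 rises to a double bond, and C8-C2 drops to a single bond. In the diene, C4 and C5 are the two terminal methylene carbons, and C2 and C8 are the two inner carbons.

Throughout this class one molecule becomes two; a single level serves throughout, B3LYP-D3(BJ)/def2-SVP in the gas phase, for geometries and harmonic frequencies too; both reaction energies are taken between the separate, relaxed molecules of the two sides, the reactant side's energy being taken off the product side's. The correction of this step is -4.1 kcal/mol: its reaction energy is -27.0 kcal/mol in electronic energy and -31.1 kcal/mol with zero-point energy. Zero-point energy is what vibrations hold even at absolute zero; two molecules made from one have fewer vibrations together than the one had. Whatever the class, over 8,144 computed steps in which one molecule becomes two, the largest with 24 non-hydrogen atoms, the median of the corrections is -3.8 kcal/mol and four in five fall between -5.0 kcal/mol and -2.4 kcal/mol; so a step of no known class is estimated by its electronic reaction energy less 3.8 kcal/mol, with 1.4 kcal/mol as the margin. In this class by itself 345 steps are counted: a median correction of -4.0 kcal/mol, with four in five from -4.3 kcal/mol to -3.7 kcal/mol; this step's own correction lies inside that range. The finer rule puts the reaction energy with zero-point energy of a further step of the class at its electronic reaction energy less 4.0 kcal/mol, margin 0.3 kcal/mol, as far as that range reaches from the median; it is the correction's spread that the margin measures: how accurate the reaction energy is at this level is another matter. This step by the coarser rule: -30.8 kcal/mol, against -31.1 kcal/mol from the calculation, a gap of 0.3 kcal/mol, inside that rule's margin of 1.4 kcal/mol. The class's rule, worked likewise: -27.0 kcal/mol less 4.0 kcal/mol gives -31.0 kcal/mol, 0.1 kcal/mol from the computed -31.1 kcal/mol, inside the class's margin of 0.3 kcal/mol; on this step the class's rule is the closer of the two. On the same geometries the more reliable ωB97M-V/def2-TZVP gives this step an electronic reaction energy of -33.9 kcal/mol.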